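`[H]/[N:3]=[C:5](/N)[CH2:1][N:4](N)[NH2:7]`

Six atoms make up the ring in which everything changes at the saddle point: H7, N7, N4, C1, C5 and N3. Reading them off the reactant `[H]/[N:3]=[C:5](/N)[CH2:1][N:4](N)[NH2:7]`: N7 carries H7 and is bonded to N4, N4 is bonded to the methylene carbon C1, C1 is bonded to C5, and C5 is double-bonded to the imine nitrogen N3. H7 and N3 are the two ends that have to meet.

The bookkeeping from the drawn structures goes like this. N3-H7 forms. N7-H7 breaks. C1-N4 breaks, and the molecule falls into two fragments. N4-N7 rises to a double bond, C1-C5 rises to a double bond, and C5-N3 drops to a single bond. The fragments are `[CH2:1]=[C:5](N)[NH2:3]`, which keeps C1, C5 and N3 and now holds H7, and `[H]/[N:7]=[N:4]\N`, which keeps N4 and N7. Whole step for reference: `[H]/[N:3]=[C:5](/N)[CH2:1][N:4](N)[NH2:7]>>N[C:5]([NH2:3])=[CH2:1].[H]/[N:7]=[N:4]\N`.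

The saddle point and the minima on both sides of it were optimised at B3LYP-D3(BJ)/def2-SVP; the two other levels are single points on those structures. Convention for these notes: unless something else is named, an energy here is an electronic energy at B3LYP-D3(BJ)/def2-SVP in the gas phase, and a barrier is counted from the minimum at the reactant end of the path.

Questions to myself. How high is the barrier for this hydrogen shift with fragmentation? How far does the number differ once the level is changed? What about the reaction energy?

Shifts come ahead of the absolute values, starting with the level whose name is closest to the geometry's own. In electronic energy in the gas phase, the change from B3LYP-D3(BJ)/def2-SVP to B3LYP/def2-SVP//B3LYP-D3(BJ)/def2-SVP moves the barrier, counted from the minimum at the reactant end of the path, by 0.8 kcal/mol, which counts as about the same. Then the third level: in electronic energy in the gas phase, the change from B3LYP-D3(BJ)/def2-SVP to ωB97M-V/def2-TZVP//B3LYP-D3(BJ)/def2-SVP raises the barrier, counted from the minimum at the reactant end of the path, by 9.5 kcal/mol.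

Now the barriers themselves, in that order of levels: with the saddle point and the minima on both sides kept as optimised at B3LYP-D3(BJ)/def2-SVP, the barrier in electronic energy above the minimum at the reactant end of the path in the gas phase comes to 42.3 kcal/mol at B3LYP-D3(BJ)/def2-SVP, 43.1 kcal/mol at B3LYP/def2-SVP and 51.8 kcal/mol at ωB97M-V/def2-TZVP.

Reaction energies get their own paragraph. For the geometry's own level the calculation finds a 5.1 kcal/mol reaction energy in electronic energy between the minima at the two ends of the path at B3LYP-D3(BJ)/def2-SVP in the gas phase. Next in line is a 3.7 kcal/mol reaction energy in electronic energy between the minima at the two ends of the path at B3LYP/def2-SVP//B3LYP-D3(BJ)/def2-SVP in the gas phase. The remaining entry is a 7.3 kcal/mol reaction energy in electronic energy between the minima at the two ends of the path at ωB97M-V/def2-TZVP//B3LYP-D3(BJ)/def2-SVP in the gas phase.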